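`O=c1o[c:1](-c2ccccc2)[cH:3][cH:8][cH:2]1.CS[C:10]#[CH:6]>>CS[C:10]1=[CH:6][C@@:1]2(c3ccccc3)OC(=O)[C@@H:2]1[CH:8]=[CH:3]2`

`CO[c:1]1[cH:3][cH:8][cH:2]c(=O)[o:4]1.CS[C:10]#[CH:6]>>CO[C@:1]12[CH:3]=[CH:8][C@H:2](C(=O)[O:4]1)[C:10](SC)=[CH:6]2`

Taken from left to right as drawn, the one reaction is a Diels-Alder reaction of a 2-pyrone with an alkyne and so is the other.

The phenyl member carries a phenyl group on C1 where the methoxy member carries a methoxy group, and that one group is the whole of the change between the two. The left-hand side of each reaction holds two molecules. One is a pyrone, `O=c1[cH:2][cH:8][cH:3][c:1](-c2ccccc2)o1` in the phenyl member and `CO[c:1]1[cH:3][cH:8][cH:2]c(=O)[o:4]1` in the methoxy member. The other, in both, is the alkyne `[CH:6]#[C:10]SC`, with the methylthio group on C10 and a hydrogen on C6. The right-hand side holds one molecule, `CS[C:10]1=[CH:6][C@:1]2(c3ccccc3)[CH:3]=[CH:8][C@H:2]1C(=O)O2` in the phenyl member and `CO[C@:1]12[CH:3]=[CH:8][C@H:2](C(=O)[O:4]1)[C:10](SC)=[CH:6]2` in the methoxy member. It is a bridged bicycle with C1 and C2 as bridgeheads, joined by three two-atom bridges: C3 with C8, C6 with C10, and the ring oxygen with the carbonyl carbon.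

The right-hand side has two bonds that the left-hand side has not: C2-C10 and C1-C6. No pair of atoms bonded on the left-hand side stands unbonded on the right-hand side. C10-C6, a triple bond on the left-hand side, is a double bond on the right-hand side. Read with alternating double bonds, the pyrone ring changes in three places: C3-C1 drops to a single bond, C2-C8 drops to a single bond, and C8-C3 rises to a double bond.

The changed group stands directly on C1, an atom whose bonds change, on both sides. The phenyl group is attached through a carbon atom, the methoxy group through its oxygen. On the left-hand side C1 is a ring carbon bonded to the ring oxygen, C3 and the group. On the right-hand side C1 is a bridgehead with four single bonds, to that oxygen, C3, C6 and the group.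

Lower means more negative or less positive, and a lower member is named only where the two differ by more than 1.0 kcal/mol; right-hand side less left-hand side, taken between the separate, relaxed molecules of the two sides: that is either member's reaction energy; what is compared throughout is the reaction energy at B3LYP-D3(BJ)/def2-SVP in the gas phase; structures are not part of the comparison: reactants and products are those of B3LYP-D3(BJ)/def2-SVP, and so are the harmonic frequencies; the conditions behind a free energy are an ideal gas at 1 atm for each molecule, and 298.15 K; a product that is one molecule has less free motion than the two reactants had, and only the free energy counts that loss of entropy.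

In electronic energy the reaction energy of the phenyl member is -32.8 kcal/mol and that of the methoxy member -34.6 kcal/mol, so that the methoxy member lies 1.8 kcal/mol lower.

For the reaction energy in free energy the calculation returns -15.3 kcal/mol for the phenyl member and -16.6 kcal/mol for the methoxy member; the difference comes to 1.3 kcal/mol, and the lower value belongs to the methoxy member.

The methoxy member's reaction energy less the phenyl member's equals the energy of an exchange on paper, in which the methoxy member's reaction runs forwards and the phenyl member's backwards.

On going from electronic energy to free energy the reaction energy of the phenyl member shifts by +17.5 kcal/mol, the one of the methoxy member by +18.0 kcal/mol; the difference between the two changes by 0.5 kcal/mol, from -1.8 kcal/mol to -1.3 kcal/mol.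

For 533 pairs from 315 reactions of the class, a reaction energy shifts by 17.9 kcal/mol in the median, a difference by 0.6 kcal/mol (sizes only); eight in ten differences change by 1.9 kcal/mol at most; a lower member can be named in electronic energy in 414 pairs: in free energy the same member is lower in 359, the other in 2, and the call is too close in 53; that count includes this pair.

If the pair is a new one of this class, the difference in electronic energy serves as the estimate in free energy, to within 1.9 kcal/mol eight times out of ten; the lower member stays the lower in 359 of 414 pairs that can be ranked; one reaction energy alone shifts by 17.9 kcal/mol in the median, at least double the 0.6 kcal/mol of a difference; the 1.9 kcal/mol reflects how the differences scatter, not how accurate the harmonic treatment is.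

This pair's own difference changes by 0.5 kcal/mol between the two settings, within the rule's 1.9 kcal/mol; and the methoxy member keeps the lower reaction energy from electronic energy to free energy.

How often such an estimate holds was counted on some computed cases of the class; for further cases it may hold less often.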